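A forecaster working blind on this step saw the structures, the bonds that change, the level of theory, the medium and the question asked. It saw no number from the calculation: no energy, no distance and no bond order.

The step as drawn is `CCOC(=O)[C:7](COC/[CH:4]=[CH:2]/[CH:3]=[CH2:5])=[CH2:1]>>CCOC(=O)[C@:7]12COC[C@H:4]1[CH:2]=[CH:3][CH2:5][CH2:1]2`. As drawn, from left to right, this step is an intramolecular Diels-Alder reaction.

On the left, a chain of four carbons runs C4, C2, C3, C5, with double bonds at C2-C4 and C3-C5. C7 carries the ester group and is double-bonded to C1. A tether of methylene, oxygen and methylene joins C7 to C4. The product has a five-membered ring holding the oxygen, fused to a six-membered carbon ring. Two bonds form, C5-C1 and C4-C7. C3-C2 rises to a double bond. C5-C3 drops to a single bond, C2-C4 drops to a single bond and C1-C7 drops to a single bond.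

The forecaster reasoned that the acrylate double bond should bond readily through its unsubstituted carbon, C1, and it expected a short C5-C1 at the transition state. It also reasoned that C7 would become a quaternary center bearing the ester group and the tether, and it expected C4-C7 to be the longer forming bond. For the barrier the forecaster thought of a modestly activated dienophile meeting an unactivated diene. It expected the tether to reduce the entropy cost, while the five-membered ring and the new quaternary center should add to the barrier. The forecaster judged that the forming bonds would stand roughly midway, and that the transition state would be central.

Now the calculation. The path runs in one stage. Turning to the lengths, the optimised structure has a C5-C1 distance of 2.13 Å at the transition state; the forecast of 2.15 Å for C5-C1 was 0.02 Å too long, which counts as a hit. The finished ring holds this pair of carbons at a C5-C1 distance of 1.53 Å at the product end of the path. For the other forming bond, the calculation has a C4-C7 distance of 2.39 Å at the transition state. The forecast of 2.35 Å for C4-C7 was 0.04 Å too short, which counts as a hit. The product closes that bond at a C4-C7 distance of 1.55 Å at the product end of the path.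

How far has the electronic reorganisation gone at the saddle point? By bond order is meant the Wiberg bond order in the IAO basis, by charge the IAO charge, at B3LYP-D3(BJ)/def2-SVP. The bond order of C5-C1 at the transition state, 0.43, is larger than that of C4-C7, 0.25. The three bonds drawn double on the left stand at C5-C3 with a bond order of 1.47 at the transition state, C2-C4 with a bond order of 1.53 and C1-C7 with a bond order of 1.45. Between C2 and C3 the calculation has C3-C2 with a bond order of 1.37. Expressed as progress, C5-C1 has made 42% of its change in bond order, and C4-C7 has made 26% of its change in bond order. The optimised structure carries a synchronicity of 0.76 at the transition state. On average the two forming bonds stand at 34% of their change in bond order at the transition state. The blind forecast that the transition state would be central does not hold: the transition state is early.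

The energies come next. Energies are given in free energy (low modes after Grimme, 1 M) at ωB97M-V/def2-TZVP//B3LYP-D3(BJ)/def2-SVP in the gas phase, unless something else is named, and a barrier is counted from the minimum at the reactant end of the path. For the step as a whole the calculation arrives at a reaction energy of -36.9 kcal/mol in free energy (low modes after Grimme, 1 M) between the minima at the two ends of the path at ωB97M-V/def2-TZVP//B3LYP-D3(BJ)/def2-SVP in the gas phase. The effect of a medium was tested with two continuum models. Going from the gas phase to the SMD (solvation model based on density) continuum model of toluene at B3LYP-D3(BJ)/def2-SVP, in electronic energy, moves the barrier, counted from the reactant at its lowest located minimum, by 0.2 kcal/mol, which counts as about the same. Going from the gas phase to the SMD (solvation model based on density) continuum model of acetonitrile at B3LYP-D3(BJ)/def2-SVP, in electronic energy, moves the barrier, counted from the reactant at its lowest located minimum, by 0.1 kcal/mol, which counts as about the same. The climb itself was evaluated with five methods. The barrier in free energy (low modes after Grimme, 1 M) above the minimum at the reactant end of the path in the gas phase, always with the saddle point and the minima on both sides as optimised at B3LYP-D3(BJ)/def2-SVP, comes to 17.7 kcal/mol at B3LYP-D3(BJ)/def2-SVP, 21.1 kcal/mol at B3LYP/6-31G(d), 21.5 kcal/mol at M06-2X/def2-TZVP, 23.0 kcal/mol at ωB97X-D/6-311+G(d,p) and 22.4 kcal/mol at ωB97M-V/def2-TZVP. The blind forecast of 27.0 kcal/mol for the barrier in free energy (low modes after Grimme, 1 M) above the minimum at the reactant end of the path at ωB97M-V/def2-TZVP//B3LYP-D3(BJ)/def2-SVP in the gas phase was 4.6 kcal/mol too high.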